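`O=[c:5]1[o:4][n:2][c:7](-[c:8]2ccc(-c3c(F)c(F)c(F)c(F)c3F)nc2)[o:1]1`

Question: which bonds change in this step between the labelled atoms, and what does the calculation give for its barrier?

C7 bears the pyridine ring through C8, a ring carbon with two carbon neighbours in the pyridine. N2 and O1 flank C7, and O4 and O1 flank C5, which also bears a carbonyl oxygen outside the ring. N2 and O4 are bonded to each other, so the heterocycle runs C5, O4, N2, C7, O1 and closes back on C5, a ring of five atoms. None of these five ring atoms bears hydrogen, and neither does C8. Para to C8, the pyridine carries a pentafluorophenyl group, and the pyridine nitrogen stands next to the carbon bearing that group.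

The reaction as drawn is `O=[c:5]1[o:4][n:2][c:7](-[c:8]2ccc(-c3c(F)c(F)c(F)c(F)c3F)nc2)[o:1]1>>O=[C:5]=[O:4].Fc1c(F)c(F)c(-c2cc[c:8]([N:2]=[C:7]=[O:1])cn2)c(F)c1F`.

As drawn, from left to right, this step is a loss of carbon dioxide from a dioxazolone to an isocyanate (the Lossen type).

The reactant is the single molecule `O=[c:5]1[o:4][n:2][c:7](-[c:8]2ccc(-c3c(F)c(F)c(F)c(F)c3F)nc2)[o:1]1`, and two molecules stand on the right. Three bonds break: C8-C7, N2-O4 and C5-O1. One bond forms: C8-N2. The pyridine carbon C8 thus exchanges C7 for N2 as its partner outside the pyridine. C7-O1 rises to a double bond, and O4-C5 rises to a double bond. The heterocycle is opened in two places, and the pyridine and pentafluorophenyl rings stay joined to each other as drawn. New on the right are carbon dioxide `O=[C:5]=[O:4]`, in which C5 bears O4 and the former carbonyl oxygen as double-bonded partners, and the isocyanate `[O:1]=[C:7]=[N:2][c:8]1ccc(-c2c(F)c(F)c(F)c(F)c2F)nc1`, in which N2 bears the pyridine and C7 bears N2 and O1 and no carbon.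

Geometries from B3LYP-D3(BJ)/def2-SVP; on them electronic energies in the gas phase, barriers from the reactant at its lowest located minimum.

From B3LYP-D3(BJ)/def2-SVP to B3LYP-D3(BJ)/def2-TZVP this step's barrier goes from 42.3 kcal/mol to 38.1 kcal/mol: by -4.2 kcal/mol.

The 132 steps of its class computed alike show -3.9 kcal/mol in the median for that change, eight of ten between -4.5 kcal/mol and -3.1 kcal/mol: this step lies inside that span.

What to allow for on a next step of this class computed alike: 0.8 kcal/mol around the barrier at B3LYP-D3(BJ)/def2-SVP with the class's median added, as in eight of ten or more of these steps.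

This step's own sum, 38.4 kcal/mol, misses its barrier at B3LYP-D3(BJ)/def2-TZVP by 0.3 kcal/mol: within the allowance.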